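A first look at the structures should call a double group transfer to mind. The reaction as drawn is `[NH:4]=[CH2:8].CC(C)[CH:1]([NH2:2])[CH2:3]O>>O[CH2:3][CH2:8][NH2:4].[H]/[N:2]=[CH:1]\C(C)C`. Partner A is `CC(C)[CH:1]([NH2:2])[CH2:3]O`, which bears C1, N2, C3 and H2, and partner B is `[CH2:8]=[NH:4]`, which bears N4 and C8. Read off the drawing, C3 leaves C1 and ends on C8, while H2 leaves N2 and ends on N4. So two bonds form, C3-C8 and N4-H2, and two break, C1-C3 and N2-H2. C1-N2 rises to a double bond and C8-N4 drops to a single bond. The atoms N2, C1, C3, C8, N4 and H2 form a ring of six atoms at the transition state.

The forecaster reasoned that carbon would be a poor migrating group next to hydrogen. It reasoned that the carbon would have to pass through a nearly linear, partly bonded arrangement between C1 and C8. That should put the barrier above that of an ordinary hydrogen-transfer ene step. The forecaster concluded with a single figure for that barrier. The forecaster judged the overall swap of bonds to be close to thermoneutral. For such a step it expected a central transition state. It expected H2 to stand roughly midway between the two nitrogens, and it expected C1-C3 to be stretched to a definite length at the saddle point.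

Four things now have to be known: how high the climb is, what pays for it, where the two moving atoms stand, and how far each bond has come. The height comes first, and for that a convention has to be fixed. The level is M06-2X/def2-TZVP//B3LYP-D3(BJ)/def2-SVP in the gas phase and the energies are given in electronic energy, unless something else is named; a barrier is counted from the separated molecules. On the geometries optimised at B3LYP-D3(BJ)/def2-SVP, the saddle point's and those of the minima on both sides, the barrier in electronic energy above the separated molecules in the gas phase comes to 59.8 kcal/mol at B3LYP-D3(BJ)/def2-SVP, 72.1 kcal/mol at ωB97M-V/def2-TZVP and 70.3 kcal/mol at M06-2X/def2-TZVP. The blind forecast of 39.0 kcal/mol for the barrier in electronic energy above the separated molecules at M06-2X/def2-TZVP//B3LYP-D3(BJ)/def2-SVP in the gas phase was 31.3 kcal/mol too low.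

What pays for a climb of that size? The saddle point has to be split into its two partners, and each has to be asked what its distortion costs. The electronic distortion energy of partner A at B3LYP-D3(BJ)/def2-SVP in the gas phase, 82.1 kcal/mol, is larger than that of partner B, 7.6 kcal/mol. Against those costs stands an electronic interaction energy of -30.0 kcal/mol between the two distorted partners at the transition state at B3LYP-D3(BJ)/def2-SVP in the gas phase.

Does anything pass between the partners, and in which direction? The frontier orbitals are the place to start. The gap from the HOMO of partner B to the LUMO of partner A at B3LYP-D3(BJ)/def2-SVP, 8.1 eV, is larger than the gap from the HOMO of partner A to the LUMO of partner B at B3LYP-D3(BJ)/def2-SVP, 6.1 eV. The charges need a definition before they can answer. Charges are IAO charges and bond orders are Wiberg bond orders in the IAO basis, at B3LYP-D3(BJ)/def2-SVP. Partner A has given up 0.20 e of charge at the transition state, and partner B has taken up 0.20 e of charge at the transition state. On C3 the calculation has a charge of -0.04 e on C3 at the reactant end of the path and a charge of -0.21 e on C3 at the transition state. On N4 the pair is a charge of -0.37 e on N4 at the reactant end of the path and a charge of -0.54 e on N4 at the transition state.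

Now the geometry, bond by bond. How long is the new N4-H2 contact, judged against the finished bond? The optimised structures have N4-H2 at 1.02 Å at the product end of the path and N4-H2 at 1.61 Å at the transition state. The forecast of 1.30 Å for N4-H2 was 0.31 Å too short. What of the other side of H2? That bond stands at N2-H2 at 1.02 Å at the reactant end of the path and N2-H2 at 1.08 Å at the transition state. The bond between the two carbons that comes apart starts from C1-C3 at 1.54 Å at the reactant end of the path, and the saddle point has C1-C3 at 2.48 Å at the transition state. The forecast of 2.10 Å for C1-C3 was 0.38 Å too short. The new carbon-carbon bond remains to be checked, with C3-C8 at 1.53 Å at the product end of the path and C3-C8 at 2.23 Å at the transition state.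

How far has each bond come on its own scale? Bond order supplies that scale. C1-C3 has made 70% of its change in bond order, and C3-C8 has made 41% of its change in bond order. N4-H2 has made 24% of its change in bond order, and N2-H2 has made 28% of its change in bond order. Along the path C1-C3 changes before N4-H2, and along the path N2-H2 and N4-H2 change together. The path runs in one stage, with a synchronicity of 0.75 at the transition state. On average the four forming and breaking bonds stand at 41% of their change in bond order at the transition state. The blind forecast that the transition state would be central holds: this is a central transition state.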